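`O=[C:4]=[CH:7][CH3:2]`

In the drawing, a methyl carbon, C2, stands on C7, C7 bears one hydrogen, and C4, doubly bonded to C7, carries the oxygen. The step as drawn is `O=[C:4]=[CH:7][CH3:2]>>O=[CH:4][CH:7]=[CH2:2]`. The bonds that change in this step: a carbon-hydrogen bond forms, a carbon-hydrogen bond breaks, a carbon-carbon single bond becomes a double bond and a carbon-carbon double bond becomes a single bond; the members of its class, steps that start from one molecule, drawn from a public data set and recomputed here, share this pattern. In the steps of one class the same bonds change and the same ones share an atom; the members have at most 8 non-hydrogen atoms.

What is the reactant? It is methylketene, a chain of three carbons in which C4 holds two double bonds, one to C7 and one to oxygen. C4 bears no hydrogen, and C2 bears three, H2 among them.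

Which bonds change, and between which atoms? H2 is the atom that changes its carbon: the C2-H2 bond breaks and the C4-H2 bond forms, with C7 lying between those two carbons. C2-C7 rises to a double bond, and C7-C4 drops to a single bond.

What do the reacting atoms form at the saddle point? There, C2, C7, C4 and H2 form a ring of four atoms.

What is new in the product? It is propenal, an aldehyde: C4 now bears the former H2 beside its oxygen, and C2 is a methylene end.

The geometries come from B3LYP-D3(BJ)/def2-SVP; the barriers, electronic energies in the gas phase, count from the minimum at the reactant end of the path. +3.1 kcal/mol: by so much this step's barrier moves from B3LYP-D3(BJ)/def2-SVP, 73.0 kcal/mol, to ωB97M-V/def2-TZVP, 76.1 kcal/mol. Its class, 194 steps computed alike, has a median of +2.6 kcal/mol for that change, with eight of ten from +1.6 kcal/mol to +4.5 kcal/mol: this step lies inside that span. Take the barrier at B3LYP-D3(BJ)/def2-SVP of a next step computed alike and add the median of its class; the barrier at ωB97M-V/def2-TZVP should lie within 1.9 kcal/mol of that: eight of ten or more of the counted steps lay inside. Taken as it is, this step's barrier at B3LYP-D3(BJ)/def2-SVP misses the one at ωB97M-V/def2-TZVP by 3.1 kcal/mol; adding the median gives 75.6 kcal/mol and leaves 0.5 kcal/mol: within the allowance. This step is one of the 194 steps counted.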